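Start with what the drawing shows and nothing more: `COC(=O)[N-:2][N+:1](C)=[CH2:5].CC(=O)[C:3](C)=[CH2:4]>>COC(=O)[N:2]1[N:1](C)[CH2:5][C@:3](C)(C(C)=O)[CH2:4]1`. N1 carries the formal positive charge and a methyl group, and it is double-bonded to C5, a methylene end. N2, its neighbour, carries the formal negative charge and a methoxycarbonyl group. In the other molecule, C3 holds a methyl group and an acetyl group, and C4 is a methylene end.

What has to happen? Two bonds form, C5-C3 and N2-C4, so a five-membered ring closes with N1 and N2 side by side in it. C5-N1 drops to a single bond, and C3-C4 drops to a single bond. The step drawn here, read from left to right, is a 1,3-dipolar cycloaddition of an azomethine imine to an alkene.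

What has to be known before anyone trusts a barrier for this step? The origin of the structures comes to mind straight away: the saddle point and the minima on both sides were optimised at B3LYP-D3(BJ)/def2-SVP in the gas phase, and every other level here is a single point on those structures. The saddle point is exo, with acetyl as the reference group, and s-trans. That leaves open questions. Which way does the barrier shift at each other level, and by how much? What value does it take at each one? And what is the reaction energy at each?

Unless something else is named, an energy here is an electronic energy at B3LYP-D3(BJ)/def2-SVP in the gas phase, and a barrier is counted from the separated molecules. Take the levels one at a time and ask the same thing of each. Going from B3LYP-D3(BJ)/def2-SVP to B3LYP/6-31G(d)//B3LYP-D3(BJ)/def2-SVP, in electronic energy in the gas phase, raises the barrier, counted from the separated molecules, by 11.8 kcal/mol. The next single point needs its own check. Going from B3LYP-D3(BJ)/def2-SVP to B3LYP-D3(BJ)/def2-TZVP//B3LYP-D3(BJ)/def2-SVP, in electronic energy in the gas phase, raises the barrier, counted from the separated molecules, by 4.7 kcal/mol. A second functional gets the same scrutiny, once with each basis set. Going from B3LYP-D3(BJ)/def2-SVP to M06-2X/6-31G(d)//B3LYP-D3(BJ)/def2-SVP, in electronic energy in the gas phase, raises the barrier, counted from the separated molecules, by 1.7 kcal/mol. The last single point remains to be tested. Going from B3LYP-D3(BJ)/def2-SVP to M06-2X/def2-TZVP//B3LYP-D3(BJ)/def2-SVP, in electronic energy in the gas phase, raises the barrier, counted from the separated molecules, by 5.7 kcal/mol.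

A shift alone leaves the sceptic without a value, so what are the barriers themselves? Keeping the structures of the saddle point and of the minima on both sides as B3LYP-D3(BJ)/def2-SVP gave them, the barrier in electronic energy above the separated molecules in the gas phase is 2.5 kcal/mol at B3LYP-D3(BJ)/def2-SVP, 14.3 kcal/mol at B3LYP/6-31G(d), 7.2 kcal/mol at B3LYP-D3(BJ)/def2-TZVP, 4.2 kcal/mol at M06-2X/6-31G(d) and 8.2 kcal/mol at M06-2X/def2-TZVP.

One end of the path is still unexamined: what separates the two sides of the step? The step starts with a reaction energy of -43.1 kcal/mol at B3LYP-D3(BJ)/def2-SVP in the gas phase, in electronic energy, between the separate, relaxed molecules of the two sides. The first single point brings a reaction energy of -30.8 kcal/mol at B3LYP/6-31G(d)//B3LYP-D3(BJ)/def2-SVP in the gas phase, in electronic energy, between the separate, relaxed molecules of the two sides. The next brings a reaction energy of -33.5 kcal/mol at B3LYP-D3(BJ)/def2-TZVP//B3LYP-D3(BJ)/def2-SVP in the gas phase, in electronic energy, between the separate, relaxed molecules of the two sides. Then comes a reaction energy of -48.8 kcal/mol at M06-2X/6-31G(d)//B3LYP-D3(BJ)/def2-SVP in the gas phase, in electronic energy, between the separate, relaxed molecules of the two sides. The last entry is a reaction energy of -42.2 kcal/mol at M06-2X/def2-TZVP//B3LYP-D3(BJ)/def2-SVP in the gas phase, in electronic energy, between the separate, relaxed molecules of the two sides.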